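We put the reaction on the board as drawn: `C[O:3][C@H:5](O)[C@H:2](C)[OH:8]>>C[O:3][C@H:2](C)[CH:5](O)[OH:8]`. A methoxy group and a hydroxy group sit on neighbouring carbons and trade places across the carbon-carbon bond between them. C5-O8 and C2-O3 form, C5-O3 and C2-O8 break, and the reacting atoms make a ring of four atoms. Of these four carbon-oxygen bonds, has the one from the methoxy oxygen to the carbon that also bears a hydroxy group come furthest at the transition state?

The Wiberg bond orders (IAO basis, at B3LYP-D3(BJ)/def2-SVP) of the bonds that change, each at the reactant end of the path, at the transition state and at the product end: C5-O8 0.03, 0.33, 0.97; C2-O3 0.03, 0.35, 0.96; C5-O3 0.97, 0.28, 0.03; C2-O8 0.97, 0.41, 0.03. C5-O3 is the bond that ties the methoxy oxygen to the carbon bearing a second, unlabelled hydroxy group, C5-O8 is the new bond from the migrating hydroxy oxygen to that same carbon, and in the calculation at the transition state C5-O3, which breaks, has gone through 74% of its change in bond order, the most among the bonds that form or break, and C5-O8, which forms, through 32%, the least. The synchronicity at the transition state is 0.77: it is counted over the bonds that form or break (C5-O8, C2-O3, C5-O3 and C2-O8), and 1 would mean that all of them have gone through the same share of their change in bond order.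

The IAO charges on the labelled atoms, at B3LYP-D3(BJ)/def2-SVP, in e, again at the reactant end of the path, the transition state and the product end: C5 0.26, 0.29, 0.27; O3 -0.40, -0.56, -0.39; C2 0.10, 0.12, 0.10; O8 -0.54, -0.67, -0.54. O3 is the methoxy oxygen, with its methyl group attached throughout, and O8 is the hydroxy oxygen that starts on the carbon next to the methyl group; of the three places it is at the transition state that O3 is most negative: by 0.16 e against the reactant end of the path, by 0.17 e against the product end; of the three places it is at the transition state that O8 is most negative: by 0.13 e against the reactant end of the path, by 0.13 e against the product end. Summed without regard to sign, the charge on the labelled atoms is larger at the transition state than at either end of the path. Reactant end of the path, transition state, product end: in that order, the sum of the Wiberg orders of the changing bonds that end at one atom: O3 (C2-O3 and C5-O3): 1.00, 0.63, 0.99, the transition state's the lowest of the three; O8 (C5-O8 and C2-O8): 1.00, 0.74, 1.00, the transition state's the lowest of the three. Of every 100 labelled atoms, in the steps computed for this set as this one was, that have two or more changing bonds and are more negative at the transition state than at either end of the path, the sum of these bonds' orders is lowest at the transition state, by 0.10 or more against both ends, in 95, neither lowest nor highest by that much in 5, and highest in 0; O3 is one of the 95 with the lowest sum at the transition state; O8 is one of the 95 with the lowest sum at the transition state.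

For this exchange of the two oxygen groups between C2 and C5 we are left with the climb itself, and the computed path has a barrier of 88.7 kcal/mol in electronic energy above the minimum at the reactant end of the path at ωB97M-V/def2-TZVP//B3LYP-D3(BJ)/def2-SVP in the gas phase.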